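`CCC[C@:5]1(c2ccccc2)[CH2:7][C:4](=O)[O:2]1`

C7-C5 and O2-C4 are the bonds at issue in `CCC[C@:5]1(c2ccccc2)[CH2:7][C:4](=O)[O:2]1>>CCC[C:5](c1ccccc1)=[O:2].O=[C:4]=[CH2:7]`. As drawn, from left to right, this step is a [2+2] cycloreversion of a beta-lactone to a ketene and a carbonyl compound. The reactant `CCC[C@:5]1(c2ccccc2)[CH2:7][C:4](=O)[O:2]1` is a four-membered lactone: three carbons and one oxygen make up its ring, and one of those carbons carries an exocyclic carbonyl oxygen. The product side holds two separate molecules, the ketone `CCC[C:5](=[O:2])c1ccccc1` and ketene itself, `[CH2:7]=[C:4]=O`. C7-C5 breaks: this is the ring's carbon-carbon bond between the methylene carbon C7 and the substituted carbon C5. O2-C4 breaks too: this is the ring's single bond between the ester oxygen O2 and the acyl carbon C4. C5-O2, a single bond in the lactone, rises to a double bond and is the carbonyl group of the ketone. C7-C4 rises to a double bond, the carbon-carbon double bond of ketene. Each product takes two ring atoms: C5 and O2 go to the ketone, C4 and C7 to ketene. C5 is the stereocentre of the lactone and bears a phenyl ring and a propyl chain; the ketone has no stereocentre. C7 is the methylene end of ketene, and the exocyclic oxygen on C4 is the oxygen of ketene.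

Everything here is at B3LYP-D3(BJ)/def2-SVP in the gas phase, the geometries and harmonic frequencies too; the two reaction energies told here are taken between the separate, relaxed molecules of the two sides, as the product side's energy less the reactant side's; the class is one in which one molecule becomes two; 298.15 K, every species an ideal gas at 1 atm. This step has an electronic reaction energy of 26.1 kcal/mol; in free energy it stands at 8.9 kcal/mol: a correction of -17.2 kcal/mol. -13.6 kcal/mol is the entropy term by itself: splitting one molecule into two trades vibration for translation and rotation; zero-point energy and thermal enthalpy make up the other -3.6 kcal/mol of the correction. Class aside, over 8,144 computed steps in which one molecule becomes two, none larger than 24 non-hydrogen atoms, the corrections centre on a median of -15.1 kcal/mol, with four in five between -17.1 kcal/mol and -13.3 kcal/mol; for a similar step of a class not counted here: take 15.1 kcal/mol off its electronic reaction energy; margin 2.0 kcal/mol. The margin is too narrow for some kinds of splitting, though, which take off about 18 kcal/mol. -17.5 kcal/mol is the median correction of 167 counted steps of this one class; four in five of them lie from -18.4 kcal/mol to -16.9 kcal/mol; this step's own correction lies inside that range. The class's rule gives a further step's reaction energy in free energy as its electronic reaction energy less 17.5 kcal/mol, give or take 0.9 kcal/mol (how far that range reaches from its median); what the margin covers is the correction's spread, not the error of a reaction energy. On this step the coarser rule gives 11.0 kcal/mol against 8.9 kcal/mol computed: 2.1 kcal/mol apart, outside the coarser rule's margin of 2.0 kcal/mol. The class's rule yields 26.1 kcal/mol less 17.5 kcal/mol, that is 8.6 kcal/mol, and leaves 0.3 kcal/mol to the computed 8.9 kcal/mol: inside the class's margin of 0.9 kcal/mol; of the two the class's rule lands nearer.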